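`Fc1ccc([C:3]#[CH:5])cc1.C[B:7](C)[Cl:6]`

Two bonds have to be made, C3-B7 and C5-Cl6, and one has to be broken, B7-Cl6, in the step drawn as `Fc1ccc([C:3]#[CH:5])cc1.C[B:7](C)[Cl:6]>>C[B:7](C)/[C:3](c1ccc(F)cc1)=[CH:5]\[Cl:6]`. As drawn, from left to right, this step is a haloboration of an alkyne, boron and the halogen adding to one side over four centres. On the left, C3 and C5 are the two carbon atoms of the triple bond: C3 bears the fluorinated benzene ring, and C5 bears the one hydrogen atom. The boron atom B7 carries two methyl groups and the chlorine atom Cl6. On the right, C3 holds the ring and B7, C5 holds the hydrogen atom and Cl6, and a double bond joins C3 and C5. Both methyl groups stay on B7 and the fluorine stays on the ring, on both sides of the arrow. The boron atom has three bonds in each drawing, and the partner it loses is replaced by a carbon atom. The drawn structures say nothing on the height of the path between them, or on the sequence in which these bonds change.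

Unless the sentence names something else, read every energy as electronic energy at B3LYP-D3(BJ)/def2-SVP in the gas phase and every barrier as measured from the complex of the two partners. Bond orders are Wiberg bond orders in the IAO basis. The path runs in one stage.

Attention goes to the contacts of B7 with C3 and Cl6, and to that of C5 with Cl6: in the calculation, once 2% of the stretch of the path in which the bonds change lies behind, the electronic energy at B3LYP-D3(BJ)/def2-SVP in the gas phase has come to 10.7 kcal/mol above the complex of the two partners; C3-B7 measures 2.55 Å (bond order 0.08), C5-Cl6 measures 2.88 Å (0.01), B7-Cl6 measures 1.82 Å (1.08).

Where on this stretch does the transition state lie? The transition state is reached at 41% of the stretch of the path in which the bonds change. Its height in the calculation is a 24.1 kcal/mol barrier at B3LYP-D3(BJ)/def2-SVP in the gas phase, in electronic energy, above the complex of the two partners. Beside that stands a 25.5 kcal/mol barrier at ωB97M-V/def2-TZVP//B3LYP-D3(BJ)/def2-SVP in the gas phase, in electronic energy, above the complex of the two partners.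

How far have the three bonds come at that saddle point? The three forming and breaking bonds have made 41% of their change in bond order at the transition state, on average: by that measure (under 40% early, over 60% late) it is central; where it lies on the way, in per cent of the stretch, is another measure. Which of the two new bonds has come further there? At the transition state, C3-B7 is further along than C5-Cl6.

And do the bonds change together or one after the other? Along the path B7-Cl6 and C5-Cl6 change together. As for the midpoints of the three changes, C3-B7 is half changed at 37% of the stretch of the path in which the bonds change, C5-Cl6 is half changed at 51% of that stretch, and B7-Cl6 is half changed at 50% of that stretch.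

Then C5 and Cl6 are the atoms to watch, with B7 beside them: in the calculation, once 75% of the stretch of the path in which the bonds change lies behind, the electronic energy at B3LYP-D3(BJ)/def2-SVP in the gas phase has come to 5.2 kcal/mol above the complex of the two partners; C3-B7 measures 1.59 Å (bond order 0.90), C5-Cl6 measures 1.85 Å (0.93), B7-Cl6 measures 2.38 Å (0.28).

The path goes on beyond the point at 75% of that stretch: the energy there is still 11.4 kcal/mol above the minimum at the product end of the path. For the whole step, the calculation gives a reaction energy of -6.2 kcal/mol at B3LYP-D3(BJ)/def2-SVP in the gas phase, in electronic energy, between the minima at the two ends of the path.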